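`[H]/[N:9]=[CH:2]/N.C/[CH:5]=[N:7]/[CH2:4]C`

On the board we have an amino group on C2, and C2 carries a double bond to N9, which bears a lone hydrogen. In the other molecule a methyl group sits on C5, C5 is double-bonded to N7, and N7 is joined to C4, which holds a methyl group and the hydrogen H4. Written out with its labels, the reaction is `[H]/[N:9]=[CH:2]/N.C/[CH:5]=[N:7]/[CH2:4]C>>C[CH:5](/[N:7]=[CH:4]\C)[CH:2](N)[NH2:9]`.

Let us list what has to change. C2-C5 forms, N9-H4 forms, and C4-H4 breaks. C2-N9 drops to a single bond, C5-N7 drops to a single bond, and C4-N7 rises to a double bond. The reacting atoms C2, C5, N7, C4, H4 and N9 form a ring of six atoms. For everything we quote on these bonds, bond orders are Wiberg bond orders in the IAO basis and charges are IAO charges.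

What should we look for? The forecaster reasoned that such a cyclic array would pass through a single concerted transition state. The forecaster argued that the amino group would make C2 a poor electrophile. It concluded that the barrier would be on the scale of unactivated ene reactions. The forecaster expected C2-C5 to change before N9-H4. It reasoned that the hydrogen on C4 would be only weakly acidic, and that its transfer to N9 would gain driving force only once the new carbon-carbon bond had polarized the system. The forecaster judged the overall change to be roughly thermoneutral, so the transition state should sit centrally.

Now we walk the path, and we agree on one convention: energies are given in electronic energy at B3LYP-D3(BJ)/def2-SVP in the gas phase, unless something else is named, and a barrier is counted from the complex of the two partners. Our eyes go to C2-C5, N9-H4 and C4-H4: at 25% of the stretch of the path in which the bonds change the electronic energy at B3LYP-D3(BJ)/def2-SVP in the gas phase is 28.1 kcal/mol above the complex of the two partners, with C2-C5 at 2.49 Å (bond order 0.12), N9-H4 at 1.41 Å (0.31), C4-H4 at 1.30 Å (0.58).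

Where does the transition state lie? The transition state lies at 35% of the stretch of the path in which the bonds change. The blind forecast that the transition state would be central holds: judged by how far the bond changes have come, the transition state is central.

How high is that saddle point? The calculation gives a barrier of 34.4 kcal/mol in electronic energy above the complex of the two partners at B3LYP-D3(BJ)/def2-SVP in the gas phase. Beside it we write a barrier of 43.9 kcal/mol in electronic energy above the complex of the two partners at ωB97M-V/def2-TZVP//B3LYP-D3(BJ)/def2-SVP in the gas phase. On the height, the blind forecast of 37.0 kcal/mol for the barrier in electronic energy above the complex of the two partners at B3LYP-D3(BJ)/def2-SVP in the gas phase was 2.6 kcal/mol too high.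

Do the bonds change together or one after the other? The blind forecast that C2-C5 would change before N9-H4 along the path does not hold: along the path C2-C5 lags behind N9-H4. Along the path C4-H4 changes before C2-C5. On our board, C2-C5 is half changed at 55% of the stretch of the path in which the bonds change, and N9-H4 is half changed at 30% of that stretch. The blind forecast that the path would run in one stage holds: along the path the bonds change in one stage.

We stay with C2-C5 and its two neighbours in the list: at 99% of the stretch of the path in which the bonds change the electronic energy at B3LYP-D3(BJ)/def2-SVP in the gas phase is 12.4 kcal/mol above the complex of the two partners, with C2-C5 at 1.76 Å (bond order 0.82), N9-H4 at 1.02 Å (0.91), C4-H4 at 2.30 Å (0.01). The point at 99% of that stretch is not the path's end: its energy stands 12.9 kcal/mol above the minimum at the product end of the path. For the whole step the calculation finds a reaction energy in electronic energy between the minima at the two ends of the path at B3LYP-D3(BJ)/def2-SVP in the gas phase that comes to -0.5 kcal/mol.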